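`[CH:4]#[N+:6][CH2-:2].CCOC[C:8]#[CH:7]>>CCOC[C:8]1=[CH:7][CH:4]=[N:6][CH2:2]1`

`c1ccc([C:4]#[N+:6][CH2-:2])cc1.CCOC[C:8]#[CH:7]>>CCOC[C:8]1=[CH:7][C:4](c2ccccc2)=[N:6][CH2:2]1`

Each of the two reactions drawn here, read from left to right, is a 1,3-dipolar cycloaddition of a nitrile ylide to an alkyne.

The single change between the two structures lies on C4: the hydrogen member carries a hydrogen atom there, the phenyl member a phenyl ring. Every other atom of the two drawings is shared. In each member the ylide is a three-atom chain running from C4 through N6 to C2, with a carbon-nitrogen triple bond at the C4 end, a formal positive charge on N6 and a formal negative charge on C2, a methylene end. The partner is the same alkyne in both members: C7 is its terminal carbon and bears a hydrogen atom, and C8 carries an ethoxymethyl group. Two bonds form, C4-C7 and C2-C8, and no bond is drawn as breaking. The C7-C8 triple bond is drawn as a double bond in the product, and the carbon-nitrogen triple bond of the ylide is drawn there as a double bond. The group that is changed sits directly on a reacting atom: C4 is one end of the new C4-C7 bond. Each product is a neutral five-membered ring with one nitrogen atom and two double bonds. The ring runs through C8, C7, C4, N6 and C2; C2 is a methylene carbon between N6 and C8, the ethoxymethyl group remains on C8, and C4 keeps the varied group.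

The two barriers have one kind of zero: the separated molecules; at 1.0 kcal/mol or less a gap counts as too close to call; the level and the medium stay the same throughout: B3LYP-D3(BJ)/def2-SVP, in the gas phase; the geometries come from B3LYP-D3(BJ)/def2-SVP for both kinds of energy, the harmonic frequencies from the same level; 298.15 K and 1 atm, ideal gas, are the conditions of the free energies; from two separated molecules a barrier in free energy also counts the free motion that is lost when the two move as one at the saddle point, which the electronic energy leaves out.

The hydrogen member's barrier stands at 6.4 kcal/mol and the phenyl member's at 5.1 kcal/mol in electronic energy: the phenyl member has the lower one, by 1.3 kcal/mol.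

In free energy the barrier is 18.8 kcal/mol for the hydrogen member and 17.4 kcal/mol for the phenyl member: the phenyl member has the lower one, by 1.4 kcal/mol.

Going from electronic energy to free energy, the barrier of the hydrogen member moves by +12.4 kcal/mol, that of the phenyl member by +12.3 kcal/mol: the gap (the phenyl member's barrier less the hydrogen member's) goes from -1.3 kcal/mol to -1.4 kcal/mol and so moves by 0.1 kcal/mol.

Among 136 counted pairs that 153 reactions of the class form, a barrier's move has a median size of 12.6 kcal/mol, a gap's move one of 0.5 kcal/mol, and eight of ten gaps move by no more than 1.1 kcal/mol; among the 99 pairs with a called gap in electronic energy the order is the same in free energy for 86, the other way round for 1 and too close to call for 12; this pair is among those counted.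

Where a further pair of the class comes in, the gap in free energy is usually found within 1.1 kcal/mol of the gap in electronic energy; a single barrier is another matter: its median move, 12.6 kcal/mol, is at least twice the gap's, 0.5 kcal/mol; these numbers are on the change of the kind of energy alone, not on how true the harmonic treatment is.

The gap of this pair moves by 0.1 kcal/mol, which lies within the 1.1 kcal/mol of eight in ten; and the order stands: the lower barrier is the phenyl member's in electronic energy and in free energy.

How often such an estimate holds was counted on some computed cases of the class; for further cases it may hold less often.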